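Notes on one step, for later. The forecaster could see the two structures, the bonds that change, the level, the medium and what was being asked. It could see no number from the calculation: no length, no energy, no charge.

The reaction as drawn: `COC(=O)[C:7]([C:2](C)=[CH2:1])=[CH2:4].[CH2:8]=[O:3]>>COC(=O)[C:7]1=[C:2](C)[CH2:1][O:3][CH2:8][CH2:4]1`.

The step drawn here, read from left to right, is a hetero-Diels-Alder reaction of a diene with a heterodienophile.

Partner A is `[CH2:1]=[C:2](C)[C:7](=[CH2:4])C(=O)OC`, which bears C1, C2, C4 and C7, and partner B is `[CH2:8]=[O:3]`, which bears O3 and C8.

Reading the drawing atom by atom: C1 and C4 are the two methylene ends of the diene. C2 carries the methyl group, C7 carries the ester group, and C2 and C7 are bonded to each other. Partner B is just C8 doubly bonded to O3, with two hydrogens on C8 and nothing else. Two bonds form, C4-C8 and C1-O3. C7-C2 rises to a double bond, while C4-C7, C2-C1 and C8-O3 each drop to a single bond. The product is a six-membered ring holding one oxygen atom, and the methyl group and the ester group sit on the two carbons of its one remaining double bond.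

Now the forecast. The forecaster reasoned that the ester group would pull electron density out of the diene, and that partner B would be an electron-poor partner as well. The forecaster judged the orbital match to be less than ideal, and it expected that mismatch to raise the barrier. The forecaster expected both forming bonds to be still long at the saddle point. It also expected C1-O3 to be the shorter of the two, since the finished carbon-oxygen bond would itself be shorter. The forecaster pictured a ring still largely unformed, and it called the transition state central.

Now the calculation, with geometry to start. The finished ring gives the yardstick: the optimised product has a C4-C8 distance of 1.52 Å at the product end of the path and a C1-O3 distance of 1.40 Å. The transition state has a C4-C8 distance of 2.01 Å at the transition state. The forecast of 2.22 Å for C4-C8 is 0.21 Å longer than the calculated value. The carbon-oxygen bond comes next, with a C1-O3 distance of 2.11 Å. The forecast of 2.12 Å for C1-O3 is 0.01 Å longer than the calculated value and counts as a hit. The guess that C1-O3 would be the shorter of the two forming bonds does not hold: C4-C8 is the shorter at the transition state.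

Lengths alone leave open how far each bond has come, so bond orders are the next thing to look at. By bond order is meant the Wiberg bond order in the IAO basis, by charge the IAO charge, at B3LYP-D3(BJ)/def2-SVP. The two new bonds show C4-C8 with a bond order of 0.47 at the transition state and C1-O3 with a bond order of 0.31. Put as progress, C4-C8 has covered 47% of the way to its product bond order, and C1-O3 has covered 31% of the way to its product bond order. C4-C8 is further along than C1-O3 at the transition state, with a synchronicity of 0.81 at the transition state. On average the two forming bonds stand at 39% of their change in bond order at the transition state. The blind forecast that the transition state would be central does not hold: the transition state is early. The path has a single stage.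

The old framework deserves a look too. Along the carbon chain of the diene the transition state has C7-C2 with a bond order of 1.32 at the transition state, C4-C7 with a bond order of 1.38 and C2-C1 with a bond order of 1.50. The carbonyl unit has C8-O3 with a bond order of 1.49.

Where does the charge go? Partner A has given up 0.19 e of charge at the transition state, and partner B has taken up 0.19 e of charge at the transition state. At one end of the diene there is C1 with a charge of -0.30 e at the reactant end of the path, set against C1 with a charge of -0.15 e at the transition state. On the carbonyl oxygen there is O3 with a charge of -0.37 e at the reactant end of the path, set against O3 with a charge of -0.43 e at the transition state.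

Energies from here on. The level is M06-2X/def2-TZVP//B3LYP-D3(BJ)/def2-SVP in the gas phase and the energies are given in electronic energy, unless something else is named; a barrier is counted from the separated molecules. The frontier orbitals come first. Partner A has the HOMO of partner A at -6.8 eV at B3LYP-D3(BJ)/def2-SVP and the LUMO of partner A at -1.5 eV at B3LYP-D3(BJ)/def2-SVP. Partner B has the HOMO of partner B at -7.4 eV at B3LYP-D3(BJ)/def2-SVP and the LUMO of partner B at -1.3 eV at B3LYP-D3(BJ)/def2-SVP. The gap from the HOMO of partner A to the LUMO of partner B at B3LYP-D3(BJ)/def2-SVP, 5.5 eV, is smaller than the gap from the HOMO of partner B to the LUMO of partner A at B3LYP-D3(BJ)/def2-SVP, 5.9 eV.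

Next comes the cost of bending each molecule into shape, and what the contact between them pays back. The 22.2 kcal/mol of electronic energy to distort partner A, the 10.3 kcal/mol of electronic energy to distort partner B and the electronic interaction energy of -16.8 kcal/mol between them add up to the barrier of 15.7 kcal/mol in electronic energy above the separated molecules at B3LYP-D3(BJ)/def2-SVP in the gas phase. The electronic distortion energy of partner A at B3LYP-D3(BJ)/def2-SVP in the gas phase, 22.2 kcal/mol, is larger than that of partner B, 10.3 kcal/mol.

Across the whole step the calculation has a -37.5 kcal/mol reaction energy in electronic energy between the separate, relaxed molecules of the two sides at M06-2X/def2-TZVP//B3LYP-D3(BJ)/def2-SVP in the gas phase.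

Two continuum media are worth a note. Going from the gas phase to a conductor-like polarizable continuum model of toluene at B3LYP-D3(BJ)/def2-SVP, in electronic energy, moves the barrier, counted from the separated molecules, by 0.2 kcal/mol, which counts as about the same. Going from the gas phase to a conductor-like polarizable continuum model of acetonitrile at B3LYP-D3(BJ)/def2-SVP, in electronic energy, moves the barrier, counted from the separated molecules, by 0.5 kcal/mol, which counts as about the same.

The last question is how high the barrier stands across the methods.

With the saddle point and the minima on both sides kept as optimised at B3LYP-D3(BJ)/def2-SVP, the barrier in electronic energy above the separated molecules in the gas phase comes to 15.7 kcal/mol at B3LYP-D3(BJ)/def2-SVP, 18.5 kcal/mol at B3LYP-D3(BJ)/def2-TZVP, 13.8 kcal/mol at PBE0-D3(BJ)/def2-SVP, 21.8 kcal/mol at ωB97M-V/def2-TZVP and 21.7 kcal/mol at M06-2X/def2-TZVP. The blind forecast of 24.0 kcal/mol for the barrier in electronic energy above the separated molecules at M06-2X/def2-TZVP//B3LYP-D3(BJ)/def2-SVP in the gas phase lies 2.3 kcal/mol over the calculated value.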